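How high is the barrier of the step `CC(C)(C)[N:7]=[N+:3]=[N-:9].CO/[CH:5]=[CH:8]/C>>CO[C@@H:5]1[N:9]=[N:3][N:7](C(C)(C)C)[C@H:8]1C`, and how far does that number differ from level to level?

The ring of reacting atoms at the saddle point has five members: N7, N3 and N9 of the azide, and C5 and C8 of the alkene. In `CC(C)(C)[N:7]=[N+:3]=[N-:9]` the tert-butyl group stands on N7, and N9 is the terminal nitrogen. In `C/[CH:8]=[CH:5]/OC` the methoxy group stands on C5 and the methyl group on C8. Two bonds form, N7-C8 and N9-C5. C8-C5 drops to a single bond, and so does N7-N3. In the product, C5 bears the methoxy group and is bonded to N9, while C8 bears the methyl group and is bonded to N7. The step drawn here, read from left to right, is a 1,3-dipolar cycloaddition of an azide to an alkene.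

The saddle point and the minima on both sides were optimised at B3LYP-D3(BJ)/def2-SVP, and each other level is a single point on those geometries. What barrier does each level give? What reaction energy? And how far does each barrier stand from that of the geometry's own level?

Energies are given in electronic energy at B3LYP-D3(BJ)/def2-SVP in the gas phase and a barrier is counted from the separated molecules, unless something else is named. On this footing the step has a barrier that comes to 17.1 kcal/mol above the separated molecules, in electronic energy at B3LYP-D3(BJ)/def2-SVP in the gas phase. A single point with another functional on the same basis set gives a barrier that comes to 17.4 kcal/mol above the separated molecules, in electronic energy at PBE0-D3(BJ)/def2-SVP//B3LYP-D3(BJ)/def2-SVP in the gas phase. Keeping that functional and changing the basis set, the calculation arrives at a barrier that comes to 20.5 kcal/mol above the separated molecules, in electronic energy at PBE0-D3(BJ)/def2-TZVP//B3LYP-D3(BJ)/def2-SVP in the gas phase. A third functional on that basis set brings a barrier that comes to 22.9 kcal/mol above the separated molecules, in electronic energy at ωB97M-V/def2-TZVP//B3LYP-D3(BJ)/def2-SVP in the gas phase. The remaining level, with a functional and a basis set of its own, yields a barrier that comes to 22.0 kcal/mol above the separated molecules, in electronic energy at ωB97X-D/6-311+G(d,p)//B3LYP-D3(BJ)/def2-SVP in the gas phase.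

Now the product against the two reactants, in the same order of levels. The starting value is a -25.0 kcal/mol reaction energy between the separate, relaxed molecules of the two sides, in electronic energy at B3LYP-D3(BJ)/def2-SVP in the gas phase. Changing the functional alone gives a -32.1 kcal/mol reaction energy between the separate, relaxed molecules of the two sides, in electronic energy at PBE0-D3(BJ)/def2-SVP//B3LYP-D3(BJ)/def2-SVP in the gas phase. Changing the basis set then brings a -27.5 kcal/mol reaction energy between the separate, relaxed molecules of the two sides, in electronic energy at PBE0-D3(BJ)/def2-TZVP//B3LYP-D3(BJ)/def2-SVP in the gas phase. The third functional gives a -29.2 kcal/mol reaction energy between the separate, relaxed molecules of the two sides, in electronic energy at ωB97M-V/def2-TZVP//B3LYP-D3(BJ)/def2-SVP in the gas phase. The remaining level closes the series with a -29.7 kcal/mol reaction energy between the separate, relaxed molecules of the two sides, in electronic energy at ωB97X-D/6-311+G(d,p)//B3LYP-D3(BJ)/def2-SVP in the gas phase.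

That leaves the distance of each barrier from the geometry's own level. Taking the levels in the same order, set against B3LYP-D3(BJ)/def2-SVP, PBE0-D3(BJ)/def2-SVP//B3LYP-D3(BJ)/def2-SVP moves the barrier, counted from the separated molecules, by 0.3 kcal/mol: the two values count as about the same; both barriers are in electronic energy in the gas phase. Next, set against B3LYP-D3(BJ)/def2-SVP, PBE0-D3(BJ)/def2-TZVP//B3LYP-D3(BJ)/def2-SVP raises the barrier, counted from the separated molecules, by 3.4 kcal/mol; both barriers are in electronic energy in the gas phase. Then, set against B3LYP-D3(BJ)/def2-SVP, ωB97M-V/def2-TZVP//B3LYP-D3(BJ)/def2-SVP raises the barrier, counted from the separated molecules, by 5.8 kcal/mol; both barriers are in electronic energy in the gas phase. Finally, set against B3LYP-D3(BJ)/def2-SVP, ωB97X-D/6-311+G(d,p)//B3LYP-D3(BJ)/def2-SVP raises the barrier, counted from the separated molecules, by 4.9 kcal/mol; both barriers are in electronic energy in the gas phase.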